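Which bonds change when this nitrile sulfide meets this ring ketone?

Let us take it slowly, starting at the reacting atoms. The nitrile sulfide `N#CC[C:6]#[N+:2][S-:8]` has a cyanomethyl group on C6, and its chain runs on from C6 through N2 to S8. Its partner `CO[C:5]1=[CH:4]CCC1=O` has a methoxy group on C5, which stands next to the ketone carbonyl carbon of the ring, while C4 carries one hydrogen and a ring methylene. The right side of the step is `CO[C@:5]12C(=O)CC[C@H:4]1[C:6](CC#N)=[N:2][S:8]2`. As drawn, from left to right, this step is a 1,3-dipolar cycloaddition of a nitrile sulfide to an alkene.

Now compare the two sides atom by atom. C6-C4 forms and S8-C5 forms: two new bonds join the molecules. No bond is gone altogether. C4-C5, double on the left, drops to a single bond. C6-N2, triple on the left, is drawn double on the right. N2 bears a formal plus charge and S8 a formal minus charge in the reactant; the product drawing shows neither. The product has two five-membered rings sharing one edge. The new ring runs C4, C6, N2, S8, C5, and the shared edge is C4-C5. C5 now holds methoxy, sulfur, the carbonyl carbon and C4, and both C4 and C5 are drawn as stereocentres.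

One set of geometries, optimised at B3LYP-D3(BJ)/def2-SVP, serves both levels; all energies are electronic energies in the gas phase; a reaction energy is the difference between the separate, relaxed molecules of the two sides. This step's reaction energy is -34.6 kcal/mol at B3LYP/def2-SVP and -46.0 kcal/mol at B3LYP-D3(BJ)/def2-SVP; the shift is -11.4 kcal/mol. Over 792 counted steps of this class, the median shift is -10.1 kcal/mol, with eight of ten between -11.9 kcal/mol and -8.1 kcal/mol; this step, one of those counted, lies inside that span. Given a further step of the class, its reaction energy at B3LYP/def2-SVP less 10.1 kcal/mol stands for the one at B3LYP-D3(BJ)/def2-SVP, with a margin of 2.0 kcal/mol, that span's farthest reach from its median; the margin is on the shift between the two levels alone, not on how accurate either level is. Worked on this step, -34.6 kcal/mol less 10.1 kcal/mol makes -44.7 kcal/mol; at B3LYP-D3(BJ)/def2-SVP the calculation gives -46.0 kcal/mol, a gap of 1.3 kcal/mol, inside the margin. B3LYP-D3(BJ)/def2-SVP puts this step's reaction energy too high: on the same geometries ωB97M-V/def2-TZVP gives -53.2 kcal/mol.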